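`CCC[C:5](=[C:9]=[O:10])[C:8](C)=[O:7].[CH:1]#[CH:4]>>CCC[c:5]1[c:9](=[O:10])[cH:4][cH:1][o:7][c:8]1C`

`C[C:8](=[O:7])[C:5](C(F)F)=[C:9]=[O:10].[CH:1]#[CH:4]>>C[c:8]1[o:7][cH:1][cH:4][c:9](=[O:10])[c:5]1C(F)F`

Read from left to right, both reactions drawn here are of one class: each is a [4+2] cycloaddition of an alpha-oxoketene with an alkyne to a 4H-pyran-4-one.

In both the propyl member and the difluoromethyl member, the alkyne partner is ethyne, with C1 and C4 joined by a triple bond. The other partner carries the same reacting frame in each member: C5 is doubly bonded to the ketene carbon C9, which is doubly bonded to O10, and C5 is singly bonded to C8, the carbonyl carbon of an acetyl group whose oxygen is O7. The atoms O7, C8, C5 and C9 form the four-atom unit that takes up the alkyne. Two bonds form: O7-C1 and C9-C4. No bond breaks outright as drawn. In the same step, O7-C8 drops to a single bond, C5-C9 drops to a single bond, C8-C5 rises to a double bond and C1-C4 drops to a double bond. The one group that changes stands on C5: propyl in the propyl member, difluoromethyl in the difluoromethyl member. C5 takes part in neither new bond; it is directly bonded to C9, one end of C9-C4. Each product is a six-membered ring holding one oxygen atom. That ring carries the methyl group on C8, the changed group on C5 and the carbonyl oxygen O10 on C9.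

Gaps of 1.0 kcal/mol or less are left uncalled; the barriers are given in electronic energy, in the gas phase; no structure is optimised anew for either level: the geometries are those of B3LYP-D3(BJ)/def2-SVP; both members' barriers are counted from the separated molecules. At B3LYP-D3(BJ)/def2-SVP, the propyl member has a barrier of 18.2 kcal/mol and the difluoromethyl member one of 14.7 kcal/mol: the two lie 3.5 kcal/mol apart, and the difluoromethyl member has the lower barrier. At B3LYP-D3(BJ)/def2-TZVP one finds a barrier of 21.7 kcal/mol for the propyl member and of 18.8 kcal/mol for the difluoromethyl member; the difluoromethyl member's is the lower by 2.9 kcal/mol. The propyl member's barrier moves by +3.5 kcal/mol from B3LYP-D3(BJ)/def2-SVP to B3LYP-D3(BJ)/def2-TZVP, the difluoromethyl member's by +4.1 kcal/mol: the gap (the difluoromethyl member's barrier less the propyl member's) goes from -3.5 kcal/mol to -2.9 kcal/mol and so moves by 0.6 kcal/mol. With 299 pairs of 216 reactions of this class counted, the sizes of the moves have these medians: 3.6 kcal/mol for a barrier, 0.3 kcal/mol for a gap; for eight of ten gaps the move is 0.6 kcal/mol or less; among the 196 pairs with a called gap at B3LYP-D3(BJ)/def2-SVP the order is the same at B3LYP-D3(BJ)/def2-TZVP for 179, the other way round for none and too close to call for 17; the count takes in this pair too. Turning to a further pair of the class, carry the gap over from B3LYP-D3(BJ)/def2-SVP to B3LYP-D3(BJ)/def2-TZVP unchanged and allow 0.6 kcal/mol, which covers eight cases of ten; a single barrier is another matter: its median move, 3.6 kcal/mol, is at least twice the gap's, 0.3 kcal/mol; the 0.6 kcal/mol comes from the spread of the gaps' moves and says nothing of the error of either level. The gap of this pair moves by 0.6 kcal/mol, which lies within the 0.6 kcal/mol that covers eight cases of ten; and the order stands: the lower barrier is the difluoromethyl member's at B3LYP-D3(BJ)/def2-SVP and at B3LYP-D3(BJ)/def2-TZVP.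

How often such an estimate holds was counted on some computed cases of the class; for further cases it may hold less often.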